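Groups first. I start from the bromo member as drawn: `O=C1CC[N+:7](=[CH2:4])[N-:5]1.C[C:1]#[C:2]Br>>C[C:1]1=[C:2](Br)[N:5]2C(=O)CC[N:7]2[CH2:4]1`. One partner is the same in all five members: `[CH2:4]=[N+:7]1CCC(=O)[N-:5]1`. Its C4 is a methylene end on the positively charged N7. N7 is bonded to N5, which carries the negative charge. The carbonyl group sits right next to N5. The other partner is an alkyne. C1 bears a methyl group in every member. C2 bears the group that varies. That is where the members differ, directly on a reacting atom.

Now the bonds. Two bonds form: C4-C1 and N5-C2. C4-N7 drops to a single bond. The triple bond C1-C2 is drawn double in the product. The reacting atoms make a ring of five atoms at the transition state.

I sort the members by the atom attached to C2. Bromine is attached in the bromo member. Oxygen is attached in the methoxy member, `CC#COC`. The other three attach through carbon. That carbon bears three fluorines in the trifluoromethyl member, `CC#CC(F)(F)F`. It bears a hydroxyl group in the hydroxymethyl member, `CC#CCO`. It bears a methyl group in the ethyl member, `CC#CCC`.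

The forecaster reasoned that C4 would be the electrophilic end and N5 the nucleophilic end. It reasoned that the alkyne would react best with C1 electron-rich and C2 electron-poor, or with a strong perturbation of either sign. The forecaster expected that the trifluoromethyl group would give the lowest barrier by pulling electrons from C2. The methoxy member should come just behind, because an oxygen lone pair should stabilize positive character on C2. Bromine was thought to be a weaker perturbation than either, so the bromo member should come third. The forecaster judged that the hydroxymethyl and ethyl groups would have little electronic effect. The hydroxymethyl member should still keep a small edge, through its mildly withdrawing oxygen and a hydroxyl turned toward the carbonyl oxygen. The forecaster expected that the ethyl member would sit highest.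

Now I need energies. What follows is electronic energy at ωB97M-V/def2-TZVP on geometries from B3LYP-D3(BJ)/def2-SVP in the gas phase, with each barrier counted from the separated molecules, wherever nothing else is named. The blind forecast that the barriers would rise in the order the trifluoromethyl member, the methoxy member, the bromo member, the hydroxymethyl member and the ethyl member does not hold: in rising order of the barrier in electronic energy above the separated molecules at ωB97M-V/def2-TZVP//B3LYP-D3(BJ)/def2-SVP in the gas phase: the hydroxymethyl member, 6.5 kcal/mol; the methoxy member, 8.1 kcal/mol; the trifluoromethyl member, 11.1 kcal/mol, and the ethyl member, 11.3 kcal/mol, about the same; the bromo member, 12.6 kcal/mol. The calculation leaves a range of 6.1 kcal/mol between the lowest and the highest value of the barrier in electronic energy above the separated molecules at ωB97M-V/def2-TZVP//B3LYP-D3(BJ)/def2-SVP in the gas phase in the series.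

I take one quantity at a time, and the reaction energy comes next. In rising order of the reaction energy in electronic energy between the separate, relaxed molecules of the two sides at ωB97M-V/def2-TZVP//B3LYP-D3(BJ)/def2-SVP in the gas phase: the methoxy member, -66.2 kcal/mol; the hydroxymethyl member, -63.8 kcal/mol; the bromo member, -59.4 kcal/mol, and the ethyl member, -58.9 kcal/mol, about the same; the trifluoromethyl member, -56.6 kcal/mol. Does the reaction energy go along with the barrier here? Among the five members, in six of the eight pairs that differ in both, the lower barrier in electronic energy above the separated molecules at ωB97M-V/def2-TZVP//B3LYP-D3(BJ)/def2-SVP in the gas phase goes with the lower reaction energy between the separate, relaxed molecules of the two sides, in the other two with the higher; in one further pair the barrier differs though the reaction energy does not.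

Now I look at the transition state itself. The charges are IAO charges and the bond orders are of Wiberg's kind, in the IAO basis, at B3LYP-D3(BJ)/def2-SVP. The transition state is early in all five members. I take C4-C1 now. In rising order of the length of C4-C1 at the transition state: the methoxy member, 2.14 Å, and the ethyl member, 2.15 Å, and the hydroxymethyl member, 2.15 Å, about the same; the trifluoromethyl member, 2.21 Å, and the bromo member, 2.22 Å, about the same. I do the same for N5-C2. In rising order of the length of N5-C2 at the transition state: the trifluoromethyl member, 2.29 Å; the bromo member, 2.37 Å, and the ethyl member, 2.37 Å, and the hydroxymethyl member, 2.37 Å, about the same; the methoxy member, 2.51 Å. And the N5-C2 distance at the transition state: does it go along with the barrier? Among the five members, in four of the six pairs that differ in both, the lower barrier in electronic energy above the separated molecules at ωB97M-V/def2-TZVP//B3LYP-D3(BJ)/def2-SVP in the gas phase goes with the longer N5-C2 distance at the transition state, in the other two with the shorter: the two do not go one way together; in three further pairs the barrier differs though that distance does not.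

Then the two alkyne carbons, one at a time. On C1, the methyl-bearing carbon, in rising order of the charge on C1 at the transition state: the methoxy member, -0.17 e; the ethyl member, -0.10 e, and the bromo member, -0.09 e, and the hydroxymethyl member, -0.09 e, about the same; the trifluoromethyl member, -0.03 e. I move to C2, the carbon with the varying group. In rising order of the charge on C2 at the transition state: the bromo member, -0.18 e; the trifluoromethyl member, -0.11 e; the hydroxymethyl member, -0.01 e, and the ethyl member, 0.00 e, about the same; the methoxy member, 0.18 e. Does the charge on C2 go along with the barrier? Among the five members, in seven of the eight pairs that differ in both, the lower barrier in electronic energy above the separated molecules at ωB97M-V/def2-TZVP//B3LYP-D3(BJ)/def2-SVP in the gas phase goes with the more positive charge on C2 at the transition state, in the other one with the more negative; in one further pair the barrier differs though that charge does not.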